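The reading of this step begins with the groups next to the metal, in a bipyridine copper methoxide complex meeting a bromoisoxazole: `C=CCc1c(-c2ccccc2)no[c:4]1[Br:1].[Cu:3]<-1(<-[n]2c(cccc2)-c2cccc[n]12)[O:2]C>>[Cu:3]<-1([O:2]C)(<-[n]2ccccc2-c2cccc[n]21)([Br:1])[c:4]1c(CC=C)c(-c2ccccc2)no1`. In the starting complex Cu3 bears bipyridine and methoxide. The isoxazole ring carries Br1 on C4, which is bonded to the ring oxygen; an allyl group sits on the neighbouring ring carbon, and a phenyl group on the carbon after it. At the start the two molecules form one complex. The aryl halide is not yet bound to Cu3 at the start, and its approach is part of the climb. As the drawing has it, Cu3-C4 and Cu3-Br1 form, and C4-Br1 breaks. Geometries and energies come from OrbMol v2, which is a neural network potential. At the finish Cu3 carries the bipyridine, the methoxide, Br1 and the isoxazole through C4, with the allyl and phenyl groups still on the ring. As drawn, the step is an oxidative addition of an aryl halide to a neutral copper complex. The complex was treated as a singlet at all three points.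

The forecaster had the structures, the type of step, the method and a remark on the start, but no number. The forecaster reasoned that two neutral nitrogen donors and a strongly donating methoxide pushed density into the filled shell of Cu3, making the metal a fair nucleophile toward the antibonding orbital of C4-Br1. It judged, even so, that this metal gives up electrons reluctantly and that the crowded product lay high in energy, leaving a substantial barrier. It reasoned that the electron-poor ring, with C4 beside the ring oxygen, weakened and polarised C4-Br1 and promised a strong Cu3-C4 bond. It expected the allyl group to hinder the approach only mildly, and judged that any weak contact of its alkene with the metal at the start would sink the reference energy and add a little to the barrier. The forecaster reasoned that a bound neutral pair had nothing to offset the cost of drawing Cu3, C4 and Br1 into a compact arrangement. It judged that the new bonds to the metal would barely repay the lost C4-Br1 bond, leaving the step uphill. It expected a fairly late saddle point for such a step, with Cu3-C4 almost formed and C4-Br1 well stretched.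

The calculation then traced the step from the outset through the top to the finish. The breaking bond comes first. C4-Br1 stands at 2.12 Å at the top, against 1.85 Å at the outset and 2.92 Å at the finish. The new bonds to the metal follow. Cu3-C4 runs from 1.98 Å at the top to 1.85 Å at the finish. At the top Cu3-Br1 is 2.46 Å, at the finish 2.31 Å. The angles around Cu3 trace the same passage. The angle C4-Cu3-Br1 goes from 56° at the top to 88° at the finish. At the top the angle O2-Cu3-C4 is 102°, at the finish 89°. Cu3-O2 is 1.89 Å at the top and 1.82 Å at the finish. Set beside the top, the forecast stands as follows. For Cu3-C4 in the transition structure the forecast came to 2.00 Å, 0.02 Å too long. On C4-Br1 at the saddle the forecaster gave 2.20 Å, which is 0.08 Å too long. OrbMol v2 aims to copy ωB97M-V/def2-TZVPD; a small network taught at this level on like steps corrected the electronic energies. The energies carry that correction. Gas-phase electronic energy is meant, counted from the starting form. The path climbs to a saddle point 26.4 kcal/mol above the start. Just one starting arrangement and conformer of the partners was followed. The guess for the barrier, 26.0 kcal/mol, was 0.4 kcal/mol too low. The second minimum sits 13.9 kcal/mol above the first. The same top stands at 12.5 kcal/mol for the reverse step. The guess of 5.0 kcal/mol for end minus start turned out 8.9 kcal/mol too low. Copper holds one nitrogen of the chelating ligand only loosely at the end of this step.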